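Question: for the step `C=CC[N+:5](=[CH2:2])[O-:4].COC[C:9](C)=[CH2:8]>>C=CC[N:5]1[CH2:2][CH2:8][C@@:9](C)(COC)[O:4]1`, how high is the barrier, how long are the forming bonds at the transition state, and what does that transition state look like?

The forecaster reasoned that the dipole would be small, with only an allyl group on nitrogen and no substituent on its carbon. The step drawn here, read from left to right, is a 1,3-dipolar cycloaddition of a nitrone to an alkene. Partner A is `C=CC[N+:5](=[CH2:2])[O-:4]`, which bears C2, O4 and N5, and partner B is `[CH2:8]=[C:9](C)COC`, which bears C8 and C9.

The drawn structures settle the connections. In partner A, N5 carries the allyl group, a double bond to C2 and the negatively charged O4, and the formal positive charge sits on N5. In partner B, C8 is a terminal methylene end joined by a double bond to C9, and C9 carries a methyl group and a methoxymethyl group. Two bonds form, C2-C8 and O4-C9. C2-N5 drops to a single bond, and C8-C9 drops to a single bond. The product `C=CC[N:5]1[CH2:2][CH2:8][C@@:9](C)(COC)[O:4]1` contains a ring of five atoms: N5, C2, C8, C9 and O4. C9 ends as a quaternary centre.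

The forecaster judged that neither partner would be activated. It reasoned that the alkene would offer only weak donors in its methyl and ether-bearing methylene groups. The forecaster expected that the substitution at C9 should raise the barrier somewhat. From these points the forecaster inferred the height of the barrier. C2-C8 should be the shorter partial bond because it would join two unsubstituted ends. O4-C9 should be the longer one because it would form at the quaternary centre. The forecaster assumed a modest release of energy in the step. It concluded that both forming bonds would stay long relative to their product values. It concluded that the transition state would be early.

The calculation takes these questions in turn. From here on, unless the sentence names something else, read every energy as electronic energy at ωB97M-V/def2-TZVP on geometries from B3LYP-D3(BJ)/def2-SVP in the gas phase and every barrier as measured from the separated molecules. The path runs in one stage. The saddle point is exo, taking methyl as the reference group, and its reacting atoms form a ring of five atoms. The optimised structure has a single imaginary frequency of 386i cm-1. C2-C8 makes up 70% of the stretching of the two forming bonds in the imaginary mode, and O4-C9 makes up 30% of the stretching of the two forming bonds in the imaginary mode.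

How much does a continuum medium change the climb? Going from the gas phase to the SMD (solvation model based on density) continuum model of toluene at B3LYP-D3(BJ)/def2-SVP, in electronic energy, raises the barrier, counted from the separated molecules, by 1.3 kcal/mol. Going from the gas phase to the SMD (solvation model based on density) continuum model of acetonitrile at B3LYP-D3(BJ)/def2-SVP, in electronic energy, raises the barrier, counted from the separated molecules, by 2.0 kcal/mol.

And the height itself, method by method? On the geometries optimised at B3LYP-D3(BJ)/def2-SVP, the saddle point's and those of the minima on both sides, the barrier in electronic energy above the separated molecules in the gas phase comes to 5.2 kcal/mol at B3LYP-D3(BJ)/def2-SVP, 10.4 kcal/mol at B3LYP-D3(BJ)/def2-TZVP, 11.7 kcal/mol at M06-2X/def2-TZVP, 10.6 kcal/mol at ωB97X-D/6-311+G(d,p) and 10.8 kcal/mol at ωB97M-V/def2-TZVP. The blind forecast of 14.0 kcal/mol for the barrier in electronic energy above the separated molecules at ωB97M-V/def2-TZVP//B3LYP-D3(BJ)/def2-SVP in the gas phase came out 3.2 kcal/mol too high. Across the whole step the calculation has a reaction energy that comes to -37.9 kcal/mol in electronic energy between the separate, relaxed molecules of the two sides at ωB97M-V/def2-TZVP//B3LYP-D3(BJ)/def2-SVP in the gas phase.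

How long are the forming bonds? The path ends with C2-C8 measuring 1.54 Å at the product end of the path, and the saddle point has C2-C8 measuring 2.17 Å at the transition state. The forecast of 2.20 Å for C2-C8 came out 0.03 Å too long, which counts as a hit. The carbon-oxygen bond ends with O4-C9 measuring 1.46 Å at the product end of the path, and the saddle point has O4-C9 measuring 2.19 Å at the transition state. Concerning the carbon-oxygen bond, the forecast of 2.40 Å for O4-C9 came out 0.21 Å too long.

The remaining question is how the bonds and atoms stand at the saddle point. For this question, by bond order is meant the Wiberg bond order in the IAO basis, by charge the IAO charge, at B3LYP-D3(BJ)/def2-SVP. The bond order of O4-C9 at the transition state, 0.28, is smaller than that of C2-C8, 0.40. The bonds inside the two partners show a C2-N5 bond order of 1.37 at the transition state, a C8-C9 bond order of 1.51 and an N5-O4 bond order of 1.22.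

The charges come next. On the dipole carbon, a charge of -0.27 e on C2 at the reactant end of the path stands beside a charge of -0.18 e on C2 at the transition state. On the dipole oxygen, a charge of -0.51 e on O4 at the reactant end of the path stands beside a charge of -0.46 e on O4 at the transition state. The two molecules show a net charge of -0.01 e on partner A at the transition state and a net charge of 0.01 e on partner B at the transition state.

The last measure is the distance covered along the way to the product. C2-C8 has covered 40% of the way to its product bond order at the transition state, and O4-C9 has covered 32% of the way to its product bond order. On average the two forming bonds stand at 36% of their change in bond order, and the calculation adds a synchronicity of 0.88 at the transition state. The blind forecast that the transition state would be early holds: the saddle point is early.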